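Student: When these two molecules join into a ring, what happens along the way, and where does the energy peak?

Let us begin at the reactant end, with both molecules still intact. One partner is `CC[C:9](C)=[N+:8]=[N-:3]`. In it C9 carries an ethyl and a methyl group and is drawn with a double bond to N8, which bears a formal positive charge; N8 in turn is double-bonded to the terminal N3, which bears the formal negative charge. The other partner is `CS[CH:6]=[CH2:7]`, an alkene in which C6 carries the methylthio group and C7 is the plain methylene end.

Now look at the product, `CC[C@:9]1(C)[N:8]=[N:3][CH2:7][C@@H:6]1SC`. It is a ring of five atoms: C9, N8, N3, C7 and C6. Reading the drawings side by side tells us what must happen. C9-C6 forms. N3-C7 forms. C9-N8 drops to a single bond, and C6-C7 drops to a single bond as well. The two formal charges are gone in the product. The reacting atoms form a ring of five atoms at the transition state too.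

That leaves the questions the drawings cannot settle. Do the two new bonds close side by side, or does one run in front of the other? How high is the barrier? How does the energy stand at different places on the way?

To follow the path we need two conventions. For the energies: unless something else is named, an energy here is an electronic energy at B3LYP-D3(BJ)/def2-SVP in the gas phase, and a barrier is counted from the complex of the two partners. For the bonds: the bond orders are of Wiberg's kind, in the IAO basis.

Take a place in the opening part of the path and look at the two gaps that have to close, the one between the two carbons and the one between the terminal nitrogen and the methylene end. 24% into the stretch of the path in which the bonds change, the electronic energy at B3LYP-D3(BJ)/def2-SVP in the gas phase stands at 14.8 kcal/mol above the complex of the two partners; C9-C6 is 2.49 Å long (bond order 0.15), N3-C7 is 2.40 Å long (0.15).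

Next comes the top of the profile. The calculation finds an 18.5 kcal/mol barrier in electronic energy above the complex of the two partners at B3LYP-D3(BJ)/def2-SVP in the gas phase. Re-evaluating the energy on the same geometries yields a 20.2 kcal/mol barrier in electronic energy above the complex of the two partners at ωB97M-V/def2-TZVP//B3LYP-D3(BJ)/def2-SVP in the gas phase.

Where on the path is that top? Here the transition state lies at 43% of the stretch of the path in which the bonds change.

Now move past the summit, toward the product side, and look at the same two contacts again, reading their lengths and bond orders against each other and noting where the energy now stands. 75% into the stretch of the path in which the bonds change, the electronic energy at B3LYP-D3(BJ)/def2-SVP in the gas phase stands at 3.9 kcal/mol above the complex of the two partners; C9-C6 is 1.92 Å long (bond order 0.75), N3-C7 is 1.86 Å long (0.75).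

You can compare the two places yourself, entry by entry: the position, the energy, each distance and each bond order.

That leaves your question about the sequence of the two ring-closing bonds. Computed over the whole course of the reaction, along the path C9-C6 and N3-C7 change together.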